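The bonds to make and break come straight from the drawing, `CO[C:9](=[O:3])[CH-:4][N+:7]#[C:2]C(C)C>>CO[c:9]1[o:3][c:2](C(C)C)[n:7][cH:4]1`: C2-O3 has to be made, and none has to be broken outright. Bonds already there change as well. C9-O3, the ester carbonyl on the left, drops to a single bond. C4-C9 rises to a double bond. C2-N7, a triple bond as drawn on the left, stands as a double bond in the ring on the right. That ring has five atoms, O3, C2, N7, C4 and C9, with the isopropyl group on C2 and the methoxy group on C9. The left side carries a minus charge on C4 and a plus charge on N7, and the right side carries neither charge. The step drawn here, read from left to right, is a ring closure of a C-acyl nitrile ylide to an oxazole.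

Someone who plans routes with arrows on a page wants plain answers from this. How high is the barrier between the open chain and the ring? How far does that figure depend on the level of theory? And what energy comes with the whole step?

The saddle point and the minima on both sides were optimised at B3LYP-D3(BJ)/def2-SVP. Two other levels are single points on those same structures. ωB97X-D/def2-SVP changes the functional and keeps the basis set of the geometry's level; ωB97X-D/def2-TZVP keeps that functional and changes the basis set. The setting, unless another is named: electronic energy, B3LYP-D3(BJ)/def2-SVP, the gas phase, with a barrier measured from the reactant at its lowest located minimum.

Start with what each of these levels does to the barrier. For the change of functional, with B3LYP-D3(BJ)/def2-SVP as the reference, ωB97X-D/def2-SVP//B3LYP-D3(BJ)/def2-SVP moves the barrier, counted from the reactant at its lowest located minimum, by no more than 0.3 kcal/mol, in electronic energy in the gas phase: the two values count as about the same. For the level that changes the basis set as well, with B3LYP-D3(BJ)/def2-SVP as the reference, ωB97X-D/def2-TZVP//B3LYP-D3(BJ)/def2-SVP moves the barrier, counted from the reactant at its lowest located minimum, by no more than 0.3 kcal/mol, in electronic energy in the gas phase: the two values count as about the same.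

Now for the height of the step that closes the ring: one set of structures, the saddle point and the minima on both sides as optimised at B3LYP-D3(BJ)/def2-SVP, gives a barrier in electronic energy above the reactant at its lowest located minimum in the gas phase of 7.1 kcal/mol at B3LYP-D3(BJ)/def2-SVP, 6.8 kcal/mol at ωB97X-D/def2-SVP and 7.4 kcal/mol at ωB97X-D/def2-TZVP.

The remaining question is the whole step, from the open chain to the closed ring. Taking the levels in the same order, the step comes with a -21.7 kcal/mol reaction energy in electronic energy between the reactant and the product, each at its lowest located minimum at B3LYP-D3(BJ)/def2-SVP in the gas phase. Next stands a -28.5 kcal/mol reaction energy in electronic energy between the reactant and the product, each at its lowest located minimum at ωB97X-D/def2-SVP//B3LYP-D3(BJ)/def2-SVP in the gas phase. Then comes a -27.0 kcal/mol reaction energy in electronic energy between the reactant and the product, each at its lowest located minimum at ωB97X-D/def2-TZVP//B3LYP-D3(BJ)/def2-SVP in the gas phase.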